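You want the bonds that have to be made and broken in this step, and the drawing holds them: `[H]/[N:1]=[C:8](\N)C(N)[CH:5]([CH:9]=C)[NH2:2]>>[H]/[N:2]=[CH:5]/C(N)[C:8](N)([NH2:1])[CH:9]=C`. What is called its class here: steps of two public data sets, computed anew, whose bonds form, break and change in order between the same elements and in the same pattern as this one's. Which bonds are they? Two form, C8-C9 and N1-H2, and two break, C5-C9 and N2-H2. In the same step C5-N2 rises to a double bond and C8-N1 drops to a single bond.

Now, what is the reactant? You have an open chain of three carbons: C8 at one end, C5 at the other, and between them an unlabelled carbon that bears one hydrogen and an amino group. That middle carbon takes part in none of the bond changes. What sits on C8? It has a double bond to N1, which bears one hydrogen, and it also carries an amino group. And on C5? It bears one hydrogen, the amino group of N2, and a vinyl group attached through C9. N2 has two hydrogens, and H2 is one of them. C9 bears one hydrogen and a double bond to a terminal methylene end, and you find that double bond drawn on both sides of the arrow.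

Which atoms take part at the saddle point? There the reacting atoms form a ring of six atoms: C8, C9, C5, N2, H2 and N1.

What is new in the product? C8 now bears the vinyl group through C9 and two amino groups, one of them built on N1, which holds the former H2. C5 bears one hydrogen and a double bond to N2, which keeps one hydrogen.

Counted from the minimum at the reactant end of the path: electronic energies, gas phase, geometries from B3LYP-D3(BJ)/def2-SVP throughout. 65.9 kcal/mol at B3LYP/def2-SVP, 64.2 kcal/mol at B3LYP-D3(BJ)/def2-SVP: this step's barrier moves by -1.7 kcal/mol between the two. Its class, 42 steps computed alike, has a median of -0.8 kcal/mol for that change, with eight of ten from -2.1 kcal/mol to +0.1 kcal/mol: this step lies inside that span. What to allow for on a next step of this class computed alike: 1.3 kcal/mol around the barrier at B3LYP/def2-SVP with the class's median added, as in eight of ten or more of these steps. For this step too the sum came within the allowance: 65.1 kcal/mol, 0.9 kcal/mol from its barrier at B3LYP-D3(BJ)/def2-SVP; taken as it is, the barrier at B3LYP/def2-SVP misses that at B3LYP-D3(BJ)/def2-SVP by 1.7 kcal/mol; this step is one of the 42 steps counted.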